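Start with what sits on the reacting atoms. In `COC(=O)C[N+:3](=[CH2:4])[O-:5]`, C4 is a bare methylene end, O5 carries the formal negative charge, and N3 carries the formal positive charge and the side chain with the ester group. In `CN(C)/[CH:2]=[CH:7]/C#N`, C2 bears the dimethylamino group and C7 bears the cyano group. Now put the two partners together: `COC(=O)C[N+:3](=[CH2:4])[O-:5].CN(C)/[CH:2]=[CH:7]/C#N>>COC(=O)C[N:3]1[CH2:4][C@H:2](N(C)C)[C@@H:7](C#N)[O:5]1`. As drawn, from left to right, this step is a 1,3-dipolar cycloaddition of a nitrone to an alkene.

What has to change? You can read that off the drawing. Two bonds form, C4-C2 and O5-C7, and a five-membered ring closes through N3, C4, C2, C7 and O5. C4-N3 drops to a single bond, and so does C2-C7.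

What height should you look for from these structures alone? The forecaster reasoned that the dimethylamino group made the alkene a very good donor. It thought the methylene end of the dipole was unhindered and electrophilic at carbon. From that pairing one would expect a barrier lower than for a plain alkene. The forecaster expected the step to release energy, since two new single bonds would replace two pi bonds. It argued that lost conjugation between the amine and the cyano group would temper that gain.

So how high is the climb? For what comes now, unless the sentence names something else, read every energy as electronic energy at ωB97M-V/def2-TZVP on geometries from B3LYP-D3(BJ)/def2-SVP in the gas phase and every barrier as measured from the separated molecules. The path computed for this step runs through the exo saddle point. The calculation gives a barrier of 21.6 kcal/mol in electronic energy above the separated molecules at ωB97M-V/def2-TZVP//B3LYP-D3(BJ)/def2-SVP in the gas phase. The blind forecast of 13.0 kcal/mol for the barrier in electronic energy above the separated molecules at ωB97M-V/def2-TZVP//B3LYP-D3(BJ)/def2-SVP in the gas phase turned out 8.6 kcal/mol too low.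

Where does the count start? You have two candidates, the separated molecules and the complex that the two partners form. Start from the complex and the climb comes to a barrier of 31.0 kcal/mol in electronic energy above the complex of the two partners at ωB97M-V/def2-TZVP//B3LYP-D3(BJ)/def2-SVP in the gas phase. The gap between the two zeros can also be stated directly. Counted from the complex of the two partners the barrier in electronic energy at B3LYP-D3(BJ)/def2-SVP in the gas phase is 12.7 kcal/mol higher than counted from the separated molecules. One caution: in a basis of this size each partner borrows the other's basis functions once the two are close, which lowers the complex and the transition state by a few kcal/mol against the separated molecules (basis-set superposition).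

Now keep the structures and change the method. Level after level on the same structures (the saddle point and the minima on both sides, from B3LYP-D3(BJ)/def2-SVP), the barrier in electronic energy above the separated molecules in the gas phase reads 15.3 kcal/mol at B3LYP-D3(BJ)/def2-SVP, 21.0 kcal/mol at ωB97X-D/6-311+G(d,p), 23.6 kcal/mol at ωB97X-D/def2-TZVP and 21.6 kcal/mol at ωB97M-V/def2-TZVP. How far do the numbers move? With B3LYP-D3(BJ)/def2-SVP as the reference, ωB97X-D/6-311+G(d,p)//B3LYP-D3(BJ)/def2-SVP gives a barrier, counted from the separated molecules, that is 5.7 kcal/mol higher, in electronic energy in the gas phase. Likewise, with B3LYP-D3(BJ)/def2-SVP as the reference, ωB97X-D/def2-TZVP//B3LYP-D3(BJ)/def2-SVP gives a barrier, counted from the separated molecules, that is 8.3 kcal/mol higher, in electronic energy in the gas phase.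

Last comes the surrounding medium. Going from the gas phase to a conductor-like polarizable continuum model of toluene at B3LYP-D3(BJ)/def2-SVP, in electronic energy, raises the barrier, counted from the separated molecules, by 3.4 kcal/mol, and going from the gas phase to the SMD (solvation model based on density) continuum model of toluene at B3LYP-D3(BJ)/def2-SVP, in electronic energy, raises the barrier, counted from the separated molecules, by 3.8 kcal/mol. Now the second solvent. Going from the gas phase to a conductor-like polarizable continuum model of acetonitrile at B3LYP-D3(BJ)/def2-SVP, in electronic energy, raises the barrier, counted from the separated molecules, by 6.2 kcal/mol, and going from the gas phase to the SMD (solvation model based on density) continuum model of acetonitrile at B3LYP-D3(BJ)/def2-SVP, in electronic energy, raises the barrier, counted from the separated molecules, by 5.9 kcal/mol.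

Where does the step lead? The step has a reaction energy of -22.5 kcal/mol in electronic energy between the separate, relaxed molecules of the two sides at ωB97M-V/def2-TZVP//B3LYP-D3(BJ)/def2-SVP in the gas phase. The blind forecast of -28.0 kcal/mol for the reaction energy in electronic energy between the separate, relaxed molecules of the two sides at ωB97M-V/def2-TZVP//B3LYP-D3(BJ)/def2-SVP in the gas phase turned out 5.5 kcal/mol too low. The path has a reaction energy of -11.7 kcal/mol in electronic energy between the minima at the two ends of the path at ωB97M-V/def2-TZVP//B3LYP-D3(BJ)/def2-SVP in the gas phase. The same path also has a reaction energy of -0.9 kcal/mol in electronic energy between the minima at the two ends of the path at B3LYP-D3(BJ)/def2-SVP in the gas phase.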